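Student: Looking at `CC(C)C/[CH:1]=[CH:7]/[CH2:9][N+:4](C)(C)[O-:3]>>CC(C)C[C@H:1]([CH:7]=[CH2:9])[O:3][N:4](C)C`, which bonds have to be made and which have to be broken?

Tutor: C1-O3 has to be made and C9-N4 has to be broken. As drawn, from left to right, this step is a [2,3]-Meisenheimer rearrangement of an allylic amine oxide. On the left stands the amine oxide: N4 carries a formal positive charge, two methyl groups, C9 and O3, and O3 carries the formal negative charge. C9 is a methylene group joined to C7, and C7 is joined by a trans double bond to C1. C1 holds one hydrogen and an isobutyl group. On the right stands a hydroxylamine derivative with no formal charges, in which O3 links N4 to C1. C1-C7 drops to a single bond and C7-C9 rises to a double bond, which leaves C9 as the methylene end of a vinyl group on C1. C1 now carries four different groups, namely a hydrogen, the isobutyl group, that vinyl group and O3, and it is drawn as a stereocentre of one defined configuration. N4 in the product holds three bonds, to O3 and to the two methyl groups.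

The geometries come from B3LYP-D3(BJ)/def2-SVP and stay the same at both levels; by reaction energy is meant the difference between the reactant and the product, each at its lowest located minimum; all energies are electronic energies in the gas phase. For this step the calculation gives a reaction energy of -14.1 kcal/mol at B3LYP-D3(BJ)/def2-SVP and of -12.5 kcal/mol at ωB97M-V/def2-TZVP; the shift is +1.6 kcal/mol. In this class, with 91 steps counted, the median shift is +3.3 kcal/mol and eight of ten fall between +1.3 kcal/mol and +4.1 kcal/mol; this step, one of those counted, lies inside that span. Given a further step of the class, its reaction energy at B3LYP-D3(BJ)/def2-SVP plus 3.3 kcal/mol stands for the one at ωB97M-V/def2-TZVP; 2.0 kcal/mol is the margin, as far as that span reaches from the median; what the margin covers is the shift's spread among the counted steps, not the error of either level; the margin, 2.0 kcal/mol, is more than half of the median's 3.3 kcal/mol: the rule tells which way the reaction energy shifts rather than by how much. On this step: -14.1 kcal/mol plus 3.3 kcal/mol gives -10.8 kcal/mol; the value computed at ωB97M-V/def2-TZVP is -12.5 kcal/mol, 1.7 kcal/mol away, inside the margin; taken over unchanged, the value at B3LYP-D3(BJ)/def2-SVP would lie 1.6 kcal/mol from the one at ωB97M-V/def2-TZVP: closer than the rule's estimate.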